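The bonds to break in `CCO[C:10]1=[C:5](C)[N:1](c2ccccc2)[C:9](=[O:6])[C:8]1=[O:3]>>CCO[C:10](/[C:5](C)=[N:1]/c1ccccc1)=[C:8]=[O:3].[C-:9]#[O+:6]` are N1-C9 and C9-C8, and the drawing marks no bond to be made. The five-membered ring holds N1, C9, C8, C10 and C5, with the phenyl group on N1, the methyl group on C5, the ethoxy group on C10 and carbonyl groups at C9 and C8. Cutting N1-C9 and C9-C8 takes C9 out of the ring, and it leaves with O6 as carbon monoxide. What stays behind is an open chain. N1-C5 rises to a double bond, C10-C5 drops to a single bond and C8-C10 rises to a double bond, while C8 keeps O3 in the ketene unit and C9-O6 rises to a triple bond in the carbon monoxide.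

The step drawn here, read from left to right, is a loss of carbon monoxide from a pyrrole-2,3-dione to an imidoylketene.

A synthetic chemist has three questions here. How high is the barrier to pushing carbon monoxide out of this ring? What does the whole step cost between its two ends? And how far do those numbers differ from one level to the next?

The saddle point and the minima on both sides were optimised at B3LYP-D3(BJ)/def2-SVP; M06-2X/6-31G(d) and M06-2X/def2-TZVP are single points on those geometries. The level is B3LYP-D3(BJ)/def2-SVP in the gas phase and the energies are given in electronic energy, unless something else is named; a barrier is counted from the minimum at the reactant end of the path.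

Losing carbon monoxide from the ring takes a barrier of 48.1 kcal/mol in electronic energy above the minimum at the reactant end of the path at B3LYP-D3(BJ)/def2-SVP in the gas phase. The first single point gives a barrier of 46.9 kcal/mol in electronic energy above the minimum at the reactant end of the path at M06-2X/6-31G(d)//B3LYP-D3(BJ)/def2-SVP in the gas phase. The second one gives a barrier of 45.3 kcal/mol in electronic energy above the minimum at the reactant end of the path at M06-2X/def2-TZVP//B3LYP-D3(BJ)/def2-SVP in the gas phase.

Now the open ketene and carbon monoxide against the ring. The calculation gives a reaction energy in electronic energy between the minima at the two ends of the path at B3LYP-D3(BJ)/def2-SVP in the gas phase that comes to 41.1 kcal/mol. The first single point yields a reaction energy in electronic energy between the minima at the two ends of the path at M06-2X/6-31G(d)//B3LYP-D3(BJ)/def2-SVP in the gas phase that comes to 36.5 kcal/mol. The second one yields a reaction energy in electronic energy between the minima at the two ends of the path at M06-2X/def2-TZVP//B3LYP-D3(BJ)/def2-SVP in the gas phase that comes to 32.6 kcal/mol.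

Back to the barrier, and to the shift at each single point. Going from B3LYP-D3(BJ)/def2-SVP to M06-2X/6-31G(d)//B3LYP-D3(BJ)/def2-SVP, in electronic energy in the gas phase, lowers the barrier, counted from the minimum at the reactant end of the path, by 1.1 kcal/mol. For the second single point, going from B3LYP-D3(BJ)/def2-SVP to M06-2X/def2-TZVP//B3LYP-D3(BJ)/def2-SVP, in electronic energy in the gas phase, lowers the barrier, counted from the minimum at the reactant end of the path, by 2.8 kcal/mol.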